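In `COC(=O)[c:3]1[n:11][n:9][cH:1][n:7][n:10]1.CC[C:6]#[CH:8]>>CC[C:6]1=[CH:8][C@:3]2(C(=O)OC)[N:11]=[N:9][C@H:1]1[N:7]=[N:10]2`, the ring on the left has six members, four of them nitrogen. Its carbon C3 carries the ester group and its carbon C1 carries a hydrogen. C3 stands between N10 and N11, and C1 stands between N7 and N9, so each of these two carbons has a nitrogen on either side. The alkyne is terminal: C8 carries a hydrogen and C6 carries the ethyl group. On the product side, the ester-bearing carbon is bonded to the hydrogen-bearing end of the alkyne, and the hydrogen-bearing ring carbon is bonded to the ethyl-bearing end. Two bonds form, C3-C8 and C1-C6. C8-C6 drops to a double bond. C3-N10, C3-N11, N7-C1 and N9-C1 each drop to a single bond, while N10-N7 and N11-N9 each rise to a double bond. The product is a bicycle with C3 and C1 as bridgeheads, linked by three bridges of two atoms each. As drawn, from left to right, this step is a Diels-Alder reaction of an azine with an alkyne.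

How high is the saddle point on the way to this bicycle, and how far does that number differ from one level to another? What reaction energy stands beside it at each level? The saddle point and the minima on both sides were optimised at B3LYP-D3(BJ)/def2-SVP, and every other level here is a single point on those geometries. The level is B3LYP-D3(BJ)/def2-SVP in the gas phase, the energies are given in electronic energy and a barrier is counted from the separated molecules, unless something else is named.

The level of the geometries themselves gives a 9.7 kcal/mol barrier above the separated molecules, in electronic energy at B3LYP-D3(BJ)/def2-SVP in the gas phase. A single point on the same structures returns a 16.6 kcal/mol barrier above the separated molecules, in electronic energy at B3LYP/6-31G(d)//B3LYP-D3(BJ)/def2-SVP in the gas phase. The other single point comes to a 13.5 kcal/mol barrier above the separated molecules, in electronic energy at ωB97X-D/def2-SVP//B3LYP-D3(BJ)/def2-SVP in the gas phase.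

Now the reaction energies, for the whole step from the alkyne and the ring to the bicycle. The level of the geometries gives a reaction energy of -45.0 kcal/mol between the separate, relaxed molecules of the two sides, in electronic energy at B3LYP-D3(BJ)/def2-SVP in the gas phase. The first single point returns a reaction energy of -39.0 kcal/mol between the separate, relaxed molecules of the two sides, in electronic energy at B3LYP/6-31G(d)//B3LYP-D3(BJ)/def2-SVP in the gas phase. The second comes to a reaction energy of -47.2 kcal/mol between the separate, relaxed molecules of the two sides, in electronic energy at ωB97X-D/def2-SVP//B3LYP-D3(BJ)/def2-SVP in the gas phase.

What remains is the size of each shift in the barrier, taken against the level of the geometries and in the same order. From B3LYP-D3(BJ)/def2-SVP to B3LYP/6-31G(d)//B3LYP-D3(BJ)/def2-SVP the barrier, counted from the separated molecules, rises by 6.9 kcal/mol; both barriers are in electronic energy in the gas phase. For the second single point, from B3LYP-D3(BJ)/def2-SVP to ωB97X-D/def2-SVP//B3LYP-D3(BJ)/def2-SVP the barrier, counted from the separated molecules, rises by 3.8 kcal/mol; both barriers are in electronic energy in the gas phase.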